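Bonds to make and break in `[BH3-:4][NH3+:1].Cc1cccc(/[CH:7]=[N:5]/C)c1>>[BH2:4][NH2:1].Cc1cccc([CH2:7][NH:5]C)c1`: H1-N5 and H4-C7 form, H1-N1 and B4-H4 break. The step drawn here, read from left to right, is a transfer of two hydrogens from an amine borane to an imine. The amine borane is `[BH3-:4][NH3+:1]`: boron B4 and nitrogen N1 are bonded to each other, each with three hydrogens, B4 drawn with a formal minus charge and N1 with a formal plus charge. H4 is one of the hydrogens on B4, H1 one of those on N1. The imine is `C/[N:5]=[CH:7]/c1cccc(C)c1`. Its C7 carries one hydrogen and a benzene ring, and that ring has a methyl group meta to C7. N5, double-bonded to C7, carries a methyl group. C7-N5 drops to a single bond. New in the amine `C[NH:5][CH2:7]c1cccc(C)c1`: C7 now bears the former H4 and N5 bears the former H1. The other product, `[BH2:4][NH2:1]`, is drawn without formal charges, with two hydrogens each on B4 and N1. Electronic energies in the gas phase, barriers from the separated molecules; both levels on geometries from B3LYP-D3(BJ)/def2-SVP. Between B3LYP-D3(BJ)/def2-SVP and B3LYP-D3(BJ)/def2-TZVP this step's barrier moves by +4.1 kcal/mol: from 6.8 kcal/mol to 10.9 kcal/mol. Eight of ten of the 122 steps of its class computed alike show a move between +4.1 kcal/mol and +5.8 kcal/mol, with a median of +4.6 kcal/mol: this step lies at the lower edge of that span. For a next step of this class computed alike, add the class's median to its barrier at B3LYP-D3(BJ)/def2-SVP and allow 1.2 kcal/mol either way for the barrier at B3LYP-D3(BJ)/def2-TZVP: among the steps counted the allowance covered eight of ten or more. Left as they are, this step's two barriers are 4.1 kcal/mol apart; with the median added the sum reads 11.4 kcal/mol and misses by 0.5 kcal/mol: within the allowance. This step is itself among the 122 steps counted.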